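Start with the two partners as drawn. The nitrone `C1CC1[N+:1](=[CH2:5])[O-:7]` has a cyclopropyl group on N1, a three-membered ring joined to the nitrogen through one of its carbons. C5, the carbon end of the dipole, is a methylene that carries two hydrogens and no substituent. O7, the other end, is bonded to N1 alone. N1 bears a formal positive charge and O7 a formal negative one. The partner is cyclobutene, `C1C[CH:2]=[CH:3]1`: a four-membered ring in which C2 and C3 share the double bond. Each of these two atoms carries one hydrogen and is joined to a ring methylene. The two ends of the alkene have the same surroundings.

Which bonds have to change? Two bonds form, C5-C3 and O7-C2, and the ring that closes holds N1, C5, C3, C2 and O7: `C1CC1[N+:1](=[CH2:5])[O-:7].C1C[CH:2]=[CH:3]1>>C1CC1[N:1]1[CH2:5][C@@H:3]2CC[C@@H:2]2[O:7]1`. The double bonds C5-N1 and C3-C2 each drop to a single bond, and the formal charges on N1 and O7 are gone in the product.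

The bonds are the same on both paths. What then separates them? Their names. Path 1 passes through an endo transition state, where the rest of the alkene's ring, the ring that holds C3 and C2, points to the side of N1, and it ends in `C1CC1[N:1]1[CH2:5][C@H:3]2CC[C@H:2]2[O:7]1`. Path 2 passes through an exo transition state, where that ring points away from N1, and it ends in `C1CC1[N:1]1[CH2:5][C@@H:3]2CC[C@@H:2]2[O:7]1`. In both, the reacting atoms form a ring of five atoms. The two products are drawn as mirror images, but the hand drawn at C3 and C2 is arbitrary: each path gives both enantiomers.

Which path should have the lower barrier, judged from the structures alone? The forecaster reasoned that neither partner carried a group that would favour one path. It expected that on path 1 the ring methylenes of the alkene would come close to the cyclopropyl group on N1. The forecaster thought that this contact would cost energy. Nothing at the methylene end of the nitrone should offset that cost. The forecaster expected that path 2 would have the lower barrier. The forecaster guessed a size for the gap as well.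

As to the barriers themselves, the setting, unless another is named: electronic energy, ωB97M-V/def2-TZVP//B3LYP-D3(BJ)/def2-SVP, the gas phase, with a barrier measured from the separated molecules. The blind forecast that path 2 would have the lower barrier holds: the barrier in electronic energy above the separated molecules at ωB97M-V/def2-TZVP//B3LYP-D3(BJ)/def2-SVP in the gas phase on path 2, 11.5 kcal/mol, is lower than that on path 1, 14.8 kcal/mol. On the size of the gap, the blind forecast of 2.0 kcal/mol for the gap by which path 2 would lie below the other, both barriers taken in electronic energy above the separated molecules at ωB97M-V/def2-TZVP//B3LYP-D3(BJ)/def2-SVP in the gas phase, came out 1.3 kcal/mol too small, which counts as a hit.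

Side by side, the barrier in electronic energy above the separated molecules at ωB97M-V/def2-TZVP//B3LYP-D3(BJ)/def2-SVP in the gas phase of path 2 lies 3.3 kcal/mol below that of path 1. Path 2 is favoured over path 1, of the paths computed.

And the products at the end of each path? The reaction energy in electronic energy between the separate, relaxed molecules of the two sides at ωB97M-V/def2-TZVP//B3LYP-D3(BJ)/def2-SVP in the gas phase on path 1, -43.7 kcal/mol, and that on path 2, -43.7 kcal/mol, are about the same.

What sets the two transition states apart? Two terms are needed to answer that: charges are IAO charges and bond orders are Wiberg bond orders in the IAO basis, at B3LYP-D3(BJ)/def2-SVP. How far along is each path at its transition state? The transition state is early in both paths. Atom by atom and bond by bond, the two paths are about the same in the mean share of their change in bond order that the two forming bonds have made, the charge on C5, the charge on O7, the charge on C3, the charge on C2 and the synchronicity, all at the transition state.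

A second pair of barriers belongs to the method used for the geometries: the barrier in electronic energy above the separated molecules at B3LYP-D3(BJ)/def2-SVP in the gas phase on path 2, 6.4 kcal/mol, is lower than that on path 1, 9.0 kcal/mol.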